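The first partner, `C/[CH:9]=[CH:6]/[NH2:4]`, carries an amino group on C6 and a methyl group on C9, with a double bond drawn from C6 to C9. The second partner, `O=[C:3]=[O:2]`, has its carbon C3 doubly bonded to two oxygen atoms, one of which is O2. With labels the step is `C/[CH:9]=[CH:6]/[NH2:4].O=[C:3]=[O:2]>>[H]/[N:4]=[CH:6]/[CH:9](C)[C:3](=O)[OH:2]`.

Which bonds must change? C9-C3 forms and joins the two molecules. O2-H4 forms, and N4-H4 breaks, so the hydrogen passes from nitrogen to oxygen. C9-C6 drops to a single bond, C6-N4 rises to a double bond, and C3-O2 drops to a single bond. The reacting atoms C9, C3, O2, H4, N4 and C6 make up a ring of six atoms at the transition state.

What would one expect from the structures alone? The forecaster reasoned that the lone pair on nitrogen would push electron density through the double bond onto C9. It reasoned that C9 would then attack C3. The forecaster thought that the nitrogen would take on positive charge as the carbon-carbon bond grew, and that only then would H4 be handed over to O2. On that ground the forecaster pictured a path in two stages through one transition state. Within the transfer of H4, the bond to nitrogen was expected to stretch before the bond to oxygen was made. The forecaster judged the second partner to be a poor electrophile and the neutral amine a weak proton donor, and it expected the climb to be costly with no medium to steady the charges. The forecaster held that the transition state would be central, since the heavy-atom bond would be under way there while the proton would lag.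

Two conventions come before any number. First, bond orders are Wiberg bond orders in the IAO basis. Second, energies are given in electronic energy at B3LYP-D3(BJ)/def2-SVP in the gas phase, unless something else is named, and a barrier is counted from the complex of the two partners.

Where do the three bonds that are made or lost stand on the way up? The calculation gives a point on the climb: 26% into the stretch of the path in which the bonds change, the electronic energy at B3LYP-D3(BJ)/def2-SVP in the gas phase stands at 12.7 kcal/mol above the complex of the two partners; C9-C3 is 2.14 Å long (bond order 0.23), O2-H4 is 1.98 Å long (0.04), N4-H4 is 1.02 Å long (0.86).

Where does the top lie? According to the calculation, the transition state comes at 71% of the stretch of the path in which the bonds change. On its position, the blind forecast that the transition state would be central holds: judged by how far the bond changes have come, the transition state is central.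

How high is the top? The calculation gives a barrier of 19.7 kcal/mol in electronic energy above the complex of the two partners at B3LYP-D3(BJ)/def2-SVP in the gas phase. Beside it stands a barrier of 23.2 kcal/mol in electronic energy above the complex of the two partners at ωB97M-V/def2-TZVP//B3LYP-D3(BJ)/def2-SVP in the gas phase. On the height, the blind forecast of 28.0 kcal/mol for the barrier in electronic energy above the complex of the two partners at B3LYP-D3(BJ)/def2-SVP in the gas phase came out 8.3 kcal/mol too high.

What remains to look at beyond the top is the hydrogen between nitrogen and oxygen. Close to the product end the calculation gives this position: 97% into the stretch of the path in which the bonds change, the electronic energy at B3LYP-D3(BJ)/def2-SVP in the gas phase stands at 8.8 kcal/mol above the complex of the two partners; C9-C3 is 1.59 Å long (bond order 0.88), O2-H4 is 1.02 Å long (0.63), N4-H4 is 1.50 Å long (0.24).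

Do the bonds change one after the other? The calculation finds that along the path C9-C3 changes before O2-H4, and that along the path C9-C3 changes before N4-H4. On the two bonds to H4, the blind forecast that N4-H4 would change before O2-H4 along the path stays open: the calculation does not settle it. On the shape of the path, the forecast that the path would run in two stages does not hold: the path has a single stage.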